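At first sight of the structures the forecaster thought that the four-membered ring would come apart very unequally. The ring of `N#Cc1ccc([CH:6]2[CH2:1][C:2](=O)[CH2:4]2)cc1` holds four carbons: C2 carries the carbonyl oxygen, C1 and C4 are its two methylene neighbours, and C6, joined to both of them, bears the aryl ring with its cyano group. C1-C6 breaks and C4-C2 breaks. C1-C2 rises to a double bond in the ketene `[CH2:1]=[C:2]=O`, and C6-C4 rises to a double bond in the alkene `[CH2:4]=[CH:6]c1ccc(C#N)cc1`. C1 thus ends up with C2 and the oxygen, and C4 ends up with C6 and the aryl ring. As drawn, from left to right, this step is a [2+2] cycloreversion of a cyclobutanone to a ketene and an alkene.

The forecaster reasoned that this ring could not open through a symmetric transition state. It expected one bond to be mostly broken and the other to be only slightly stretched. The forecaster argued that the substituents should decide which bond would lead. Breaking C1-C6 would place radical or cationic character at C6, a benzylic centre conjugated with the aryl ring and through it with the cyano group. The partner centre at C1 was thought to draw stabilization from delocalization onto the carbonyl oxygen. Breaking C4-C2 would instead give an acyl-type centre at C2 and an unstabilized primary centre at C4. The forecaster judged that route much less favourable. C1-C6 was therefore expected to be the long bond at the transition state, with C4-C2 expected to stretch only modestly. The forecaster pictured C2 as already beginning to rehybridize toward the linear ketene. On the energy side the forecaster reasoned that the step would trade two sigma bonds for weaker pi bonds and would be endothermic. It expected the benzylic stabilization and the enolate-like character at C1 to trim the cost. The forecaster concluded that an endothermic step with its leading bond essentially broken should have a late transition state resembling the products.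

The energies come next. Unless something else is named, an energy here is a free energy (harmonic, 1 atm) at ωB97M-V/def2-TZVP on geometries from B3LYP-D3(BJ)/def2-SVP in the gas phase, and a barrier is counted from the minimum at the reactant end of the path. Between the ring and its two fragments the calculation arrives at a reaction energy in free energy (harmonic, 1 atm) between the minima at the two ends of the path at ωB97M-V/def2-TZVP//B3LYP-D3(BJ)/def2-SVP in the gas phase that comes to 13.4 kcal/mol. The ascent to the saddle point is a barrier of 48.3 kcal/mol in free energy (harmonic, 1 atm) above the minimum at the reactant end of the path at ωB97M-V/def2-TZVP//B3LYP-D3(BJ)/def2-SVP in the gas phase. The blind forecast of 48.0 kcal/mol for the barrier in free energy (harmonic, 1 atm) above the minimum at the reactant end of the path at ωB97M-V/def2-TZVP//B3LYP-D3(BJ)/def2-SVP in the gas phase was 0.3 kcal/mol too low, which counts as a hit. The saddle point itself has a single imaginary frequency of 257i cm-1. The path has a single stage.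

The ring geometry is the next matter. The optimised structures have C1-C6 measuring 1.57 Å at the reactant end of the path and C1-C6 measuring 2.77 Å at the transition state. The forecast of 2.25 Å for C1-C6 was 0.52 Å too short. The other ring bond appears as C4-C2 measuring 1.53 Å at the reactant end of the path and C4-C2 measuring 1.73 Å at the transition state. The forecast of 1.85 Å for C4-C2 was 0.12 Å too long, which counts as a hit.

How much of each ring bond remains at the saddle point? The bond orders are of Wiberg's kind, in the IAO basis and the charges are IAO charges, at B3LYP-D3(BJ)/def2-SVP. The calculation finds C1-C6 with a bond order of 0.20 at the transition state and C4-C2 with a bond order of 0.64. The other two reacting bonds appear as C1-C2 with a bond order of 1.46 and C6-C4 with a bond order of 1.26. Charges complete the account of the two ends of C1-C6. One end carries C1 with a charge of -0.31 e at the reactant end of the path and C1 with a charge of -0.40 e at the transition state. The other end carries C6 with a charge of -0.11 e at the reactant end of the path and C6 with a charge of -0.03 e at the transition state.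

How far has each ring bond travelled on its way to breaking? C1-C6 has made 80% of its change in bond order, and C4-C2 has made 33% of its change in bond order. C1-C6 is further along than C4-C2 at the transition state. As for the sequence, along the path C1-C6 changes before C4-C2. On the motion at the saddle point, of the stretching of the two breaking bonds in the imaginary mode, C4-C2 makes up 89%. The two breaking bonds have made 57% of their change in bond order on average at the transition state. The blind forecast that the transition state would be late does not hold: the transition state is central.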